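The reaction as drawn is `C[O:7][CH2:8][C@@H:3](O)[O:4]O>>C[O:7][C@@H:3](O)[CH2:8][O:4]O`. Sorted by what happens to the bonds, this step stands with steps that start from one molecule, from two public data sets, recomputed at one level, in which likewise two carbon-oxygen bonds form and two carbon-oxygen bonds break. In the steps of one class the same bonds change and the same ones share an atom; the members have at most 9 non-hydrogen atoms. Two bonds are made and two are broken: C3-O7 forms, C8-O4 forms, C3-O4 breaks and C8-O7 breaks. The reactant is an open-chain molecule of three carbon atoms and four oxygen atoms, with no ring as drawn, and the product is an isomer of it. In the reactant, C3 bears one hydrogen and a hydroxyl group, and it is joined to C8 and to O4. O4 is the inner oxygen of a hydroperoxy group, whose outer oxygen carries the hydrogen. C8 is a methylene carbon that links C3 to O7, and O7 carries the methyl group of a methoxy group. The two reacting oxygens thus stand on neighbouring carbons, one on each. At the saddle point C3, O7, C8 and O4 make up a ring of four atoms, in that order around it. In the product the new bond C3-O7 places the methoxy group on C3, which still bears the hydroxyl group and its hydrogen, and the new bond C8-O4 places the hydroperoxy group on the methylene carbon C8. Measured from the minimum at the reactant end of the path, the two barriers share one level, B3LYP-D3(BJ)/def2-SVP in the gas phase, which also gave geometries and harmonic frequencies; in this class one molecule passes through the saddle point. No vibration is ever at rest; what all of them keep at absolute zero is the zero-point energy, and its change enters the barrier. This step's barrier: 74.9 kcal/mol in electronic energy, 71.9 kcal/mol with zero-point energy; the correction is -3.0 kcal/mol. Over 127 counted steps of the class: a median correction of -3.4 kcal/mol, -4.2 kcal/mol to -2.8 kcal/mol for four in five; this step's correction lies inside that range. An estimate for a further step of the class: its electronic barrier with 3.4 kcal/mol taken off, give or take 0.8 kcal/mol; at least four counted steps in five bear that out. Here: 71.5 kcal/mol with the median correction, 71.9 kcal/mol by the calculation: 0.4 kcal/mol apart, inside the margin.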